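`FC(F)(F)c1ccc(-c2cc[n:9][c:6]([N:1]=[N+:4]=[N-:7])c2)cc1`

An azide group sits on C6 of a pyridine ring, and the ring nitrogen N9 stands next to C6, bonded to it and carrying no substituent. The azide is a chain of three nitrogens: N1 is bonded to C6, N4 in the middle carries a formal positive charge, and N7 at the end of the chain carries a formal negative charge. On its other side C6 has a ring carbon bearing hydrogen as neighbour, and the ring carbon beyond that one, opposite N9, carries a phenyl ring with a trifluoromethyl group at its para position. The step as drawn is `FC(F)(F)c1ccc(-c2cc[n:9][c:6]([N:1]=[N+:4]=[N-:7])c2)cc1>>FC(F)(F)c1ccc(-c2cc[n:9]3[n:7][n:4][n:1][c:6]3c2)cc1`. As drawn, from left to right, this step is an azide-tetrazole ring closure. Reactant and product hold the same atoms: nothing leaves and nothing joins. One bond forms as drawn, N9-N7, between the ring nitrogen and the end of the azide chain, and no bond breaks as drawn. C6-N1, a single bond in the reactant as drawn, gains double-bond character. N4-N7 is drawn as a double bond in the azide. The product has a new five-membered ring of four nitrogens and one carbon, made up of N9, N7, N4, N1 and C6, and it shares N9 and C6 with the six-membered ring. N9 now bears three ring bonds, N7 has N9 and N4 as its two neighbours, and no formal charge is drawn on any atom. The substituted phenyl ring stands on the same ring carbon as in the reactant. The geometries come from B3LYP-D3(BJ)/def2-SVP; the barriers, electronic energies in the gas phase, count from the reactant at its lowest located minimum. This step's barrier is 21.4 kcal/mol at B3LYP/def2-SVP and 20.8 kcal/mol at B3LYP-D3(BJ)/def2-SVP: it moves by -0.6 kcal/mol. Over 355 steps of the class, computed alike, that change has a median of -0.6 kcal/mol; its middle eight tenths run from -1.0 kcal/mol to -0.5 kcal/mol: this step lies inside that span. What to allow for on a next step of this class computed alike: 0.4 kcal/mol around the barrier at B3LYP/def2-SVP with the class's median added, as in eight of ten or more of these steps. Held against this step: the sum, 20.8 kcal/mol, lies 0.0 kcal/mol from the barrier at B3LYP-D3(BJ)/def2-SVP, 20.8 kcal/mol: inside the allowance.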